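`O=[N+]([O-])c1cccc([C:5](=[S:8])[O:1][c:4]2ccccc2)c1`

On the reacting atoms of the left-hand molecule sit two aromatic rings: an unsubstituted phenyl group, attached through its ring carbon C4 to oxygen O1, and a benzene ring bearing a nitro group, attached to carbon C5. The reaction as drawn is `O=[N+]([O-])c1cccc([C:5](=[S:8])[O:1][c:4]2ccccc2)c1>>O=[N+]([O-])c1cccc([C:5]([S:8][c:4]2ccccc2)=[O:1])c1`. The step drawn here, read from left to right, is a 1,3 shift of an aryl group from oxygen to sulfur in O-aryl thiono compounds. The reactant is a thionoester, a phenyl ester of a nitrobenzoic acid in which sulfur takes the place of the carbonyl oxygen: C5 carries S8 by a double bond and O1 by a single bond, and O1 bridges C5 and C4. On the ring attached to C5, the nitro group stands meta to C5, with one ring carbon between the two points of attachment. The product is a thioester: C5 carries O1 by a double bond and S8 by a single bond, and S8 bridges C5 and C4. One bond is new on the product side, C4-S8, and one is gone, C4-O1. C4 passes from O1 to S8. C4 bears no hydrogen, and neither does C5. O1-C5 rises to a double bond, and C5-S8 drops to a single bond. O1 has two bonded neighbours in the reactant, C5 and C4, and one in the product, C5; S8 has one in the reactant, C5, and two in the product, C5 and C4. One set of geometries, optimised at B3LYP-D3(BJ)/def2-SVP, serves both levels; the energies are electronic, in the gas phase; by reaction energy is meant the difference between the reactant and the product, each at its lowest located minimum. The reaction energy of this step is -9.5 kcal/mol at M06-2X/def2-TZVP, -10.8 kcal/mol at ωB97M-V/def2-TZVP: the reaction energy shifts by -1.3 kcal/mol. Over 253 counted steps of this class, the median shift is -1.2 kcal/mol and eight of ten fall between -1.5 kcal/mol and -1.1 kcal/mol; this step is among those counted and lies inside that span. With a further step of this class in hand, the class's rule gives that step's reaction energy at ωB97M-V/def2-TZVP as the one at M06-2X/def2-TZVP less 1.2 kcal/mol, usually to within 0.3 kcal/mol, that span's farthest reach from its median; it is the shift's spread that the margin measures: how near either level comes to the true value is another matter. Applied to this step, the rule turns -9.5 kcal/mol into -10.7 kcal/mol (less 1.2 kcal/mol), against -10.8 kcal/mol at ωB97M-V/def2-TZVP, 0.1 kcal/mol away, inside the margin; taken over unchanged, the value at M06-2X/def2-TZVP would lie 1.3 kcal/mol from the one at ωB97M-V/def2-TZVP.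

How often such an estimate holds was counted on some computed cases of the class; for further cases it may hold less often.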